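`[c:7]1([c:9]([cH:10]ccc1COc1ccc(S(CC(=O)O)(=O)=O)cc1)-[c:8]1[c:5]([CH3:2])no[c:6]1[CH3:3])[CH3:4]`

A: Take the drawing and go straight to the atoms that flank the bond C8-C9, the moving part. `[c:7]1([c:9]([cH:10]ccc1COc1ccc(S(CC(=O)O)(=O)=O)cc1)-[c:8]1[c:5]([CH3:2])no[c:6]1[CH3:3])[CH3:4]`

B: Of the four atoms beside the axis, C6 bears a methyl group, C5 bears a methyl group, C10 bears a hydrogen and C7 bears a methyl group. C8 belongs to a five-membered ring holding adjacent oxygen and nitrogen, and C9 belongs to a benzene ring. That benzene ring carries a methylene and ether oxygen link to a second benzene ring, which ends in a sulfonyl group and an acetic acid chain.

A: What does the bond do, and who did the work?

B: No bond forms or breaks: this is the passage of two linked aromatic rings through one plane. The path runs from a minimum over a top to another minimum. Behind energies and structures stands OrbMol v2 (a neural network potential).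

A: Which atoms meet on the way over?

B: In the flat form C5 lines up with C10, and C6 with C7. The path follows that pairing alone. A second flat form, C5 beside C7, was left out.

A: First comes the forecast, made from the drawing and the motion.

The forecaster read a biaryl with methyl groups on every flanking position but C10, and took the start to sit almost perpendicular, with those methyl groups above and below the other ring and little conjugation left across C8-C9. The forecaster thought the uneven sides of the five-membered ring would tilt the rings only a little away from a square crossing. In the flat form the forecaster charged for the methyl on C6 pressing on the methyl on C7 and for the methyl on C5 pressing on the hydrogen on C10, and let the contact between methyl groups dominate. The forecaster reasoned that the wide exterior angles of the five-membered ring splayed its substituents and softened the contact, and judged this flat form the kinder one, as the methyl on C6 beside the ring oxygen leaned further out. The forecaster allowed relief through opened angles at C7 and C6, a bent bond and a stretched C8-C9, and gave the distant ether and sulfonyl acid chain no real part. The forecaster settled on a barrier below that of a doubly hindered biphenyl but still substantial.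

B: Now the calculation. At the top the twist about C8-C9 comes to 5°; it is about 60° at the outset and about 65° at the finish. The torsion C5-C8-C9-C7 is 172° at the top. For the twist at the start the guess was 85°, about 25° too wide.

A: And the contacts?

B: Where C5 passes C10, the nearest approach is H2···H10 at 1.95 Å. At the top, where C6 meets C7, H3···H4 is down to 1.99 Å.

A: How does the frame respond?

B: At the outset C8-C9 is 1.48 Å, at the top 1.50 Å, at the finish 1.48 Å. The angle C8-C9-C10 reads 117° at the top, against 118° at the outset and 118° at the finish.

A: And the energy?

B: Numbers mean gas-phase electronic energy, measured from the first minimum, save where noted. The computation returns a barrier of 17.3 kcal/mol in electronic energy and a free energy barrier of 20.5 kcal/mol at 298 K (low modes after Grimme). The path began from a single initial conformer. For the barrier in electronic energy the guess stood at 15.0 kcal/mol, 2.3 kcal/mol too low.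

A: What does the method aim at?

B: The potential was built to copy ωB97M-V/def2-TZVPD.

A: How do the two ends compare?

B: The end minus the start comes to 0.2 kcal/mol in electronic energy, and the two count as level. The free energy of the step at 298 K comes to 0.1 kcal/mol.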